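Question: for the ring closure `CC(=O)[CH:3]=[N+:9]=[N-:1].CS[CH:8]=[CH2:4]>>CS[C@@H:8]1[N:1]=[N:9][C@@H:3](C(C)=O)[CH2:4]1`, follow the reaction along its path and say where the transition state lies, how high the barrier is, and where each of the two new bonds stands on the way.

Answer. Start with the groups on the reacting atoms. In `CC(=O)[CH:3]=[N+:9]=[N-:1]` the carbon C3 carries one hydrogen and an acetyl group, and it is joined to N9, the nitrogen drawn with the positive formal charge. N9 is joined in turn to the terminal N1, drawn with the negative formal charge. In `CS[CH:8]=[CH2:4]` the carbon C8 carries the methylthio group and one hydrogen, while C4 is an unsubstituted methylene end. The product `CS[C@@H:8]1[N:1]=[N:9][C@@H:3](C(C)=O)[CH2:4]1` is a ring of five atoms made of C3, N9, N1, C8 and C4. To close it, C3-C4 forms and N1-C8 forms. So the acetyl-bearing carbon is joined to the methylene end, and the terminal nitrogen is joined to the sulfur-bearing carbon. Inside the ring, C3-N9 drops to a single bond and C4-C8 drops to a single bond. N9 and N1 remain doubly bonded in the drawing, and both formal charges are gone. The reacting atoms form a ring of five atoms at the transition state, with the acetyl carbonyl group s-trans to the reacting C3-N9 double bond.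

Three things are open. How many stages does the path have? Where on it does the transition state come, and how high is it? At which point of the path does each new bond reach the middle of its change?

Two conventions are needed for what comes next: by bond order is meant the Wiberg bond order in the IAO basis, and the level is B3LYP-D3(BJ)/def2-SVP in the gas phase and the energies are given in electronic energy, unless something else is named; a barrier is counted from the complex of the two partners.

On the number of stages, the calculation gives that the path runs in one stage.

Now walk along it from the reactant end. The things to look at are the two gaps that have to close, from C3 to C4 and from N1 to C8. The calculation gives that at 4% of the stretch of the path in which the bonds change the electronic energy at B3LYP-D3(BJ)/def2-SVP in the gas phase is 11.5 kcal/mol above the complex of the two partners, with C3-C4 at 2.56 Å (bond order 0.07), N1-C8 at 2.60 Å (0.06).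

Next comes the top of the profile. According to the calculation, the transition state comes at 38% of the stretch of the path in which the bonds change, and judged by how far the bond changes have come, the transition state is early. The calculation gives the climb as a 21.7 kcal/mol barrier in electronic energy above the complex of the two partners at B3LYP-D3(BJ)/def2-SVP in the gas phase. On the same geometries, the second calculation gives a 23.7 kcal/mol barrier in electronic energy above the complex of the two partners at ωB97M-V/def2-TZVP//B3LYP-D3(BJ)/def2-SVP in the gas phase.

Beyond the top, look at the same two contacts again, with their lengths and bond orders side by side. The calculation gives that at 50% of the stretch of the path in which the bonds change the electronic energy at B3LYP-D3(BJ)/def2-SVP in the gas phase is 19.4 kcal/mol above the complex of the two partners, with C3-C4 at 2.01 Å (bond order 0.59), N1-C8 at 2.16 Å (0.47).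

What remains is the midpoint of each new bond. For the carbon-carbon bond the calculation gives that C3-C4 reaches half of its change at 45% of the stretch of the path in which the bonds change. For the nitrogen-carbon bond it gives that N1-C8 reaches half of its change at 52% of that stretch.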